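Start with what is drawn. The reactant is `C=C(C)N(N)/N=C\N`, with labels `C=[C:7](C)[N:4](N)/[N:3]=C\N`. C7 is the inner carbon of an isopropenyl group: it carries a methyl group and a double bond to a terminal methylene. It hangs on N4, and N4 also carries an amino group and a single bond to N3. N3 is doubly bonded to a carbon that bears one hydrogen and an amino group of its own. In the product `C=[C:7](C)[N:3]([CH-]N)[N:4]=[NH2+]` the isopropenyl group sits on N3. Two bonds change: C7-N3 forms and N4-C7 breaks. C7, N3 and N4 make up a ring of three atoms at the transition state. As drawn, the product has a formal negative charge on the carbon next to N3, whose double bond to N3 has dropped to a single bond, and a formal positive charge on the terminal nitrogen, which is now doubly bonded to N4.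

What would one make of this with only the structures in hand? The forecaster pictured C7 bridging the two nitrogens and bonded in part to both, so it expected the two bonds to change together. The forecaster reasoned that such a single bridging event should leave no room for a resting place, so the path should run in one stage. The forecaster judged the charge-separated product to be costly in the gas phase, and it reasoned that the step should be strongly uphill. From that the forecaster inferred that the transition state should look like the product and lie late. For the height of the climb, the forecaster argued that an alkenyl group should migrate poorly, that the three-centre geometry should cost energy, and that separating the charges should add to it.

Now the path itself, from the reactant end. Two conventions are needed: unless something else is named, an energy here is an electronic energy at B3LYP-D3(BJ)/def2-SVP in the gas phase, and a barrier is counted from the minimum at the reactant end of the path, and bond orders are Wiberg bond orders in the IAO basis and charges are IAO charges. The thing to watch at the start is how far C7 stands from N3 while it still hangs on N4: 26% into the stretch of the path in which the bonds change, the electronic energy at B3LYP-D3(BJ)/def2-SVP in the gas phase stands at 17.1 kcal/mol above the minimum at the reactant end of the path; C7-N3 is 2.26 Å long (bond order 0.02), N4-C7 is 1.45 Å long (0.99).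

Next, where does the top of the hill lie? The calculation puts it as follows: the transition state lies at 78% of the stretch of the path in which the bonds change. On the position: the blind forecast that the transition state would be late holds: judged by how far the bond changes have come, the transition state is late. The climb to that point comes out as a barrier of 71.3 kcal/mol in electronic energy above the minimum at the reactant end of the path at B3LYP-D3(BJ)/def2-SVP in the gas phase. A second level on the same geometry gives a barrier of 68.1 kcal/mol in electronic energy above the minimum at the reactant end of the path at ωB97M-V/def2-TZVP//B3LYP-D3(BJ)/def2-SVP in the gas phase. On the height: the blind forecast of 54.0 kcal/mol for the barrier in electronic energy above the minimum at the reactant end of the path at B3LYP-D3(BJ)/def2-SVP in the gas phase came out 17.3 kcal/mol too low.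

Beyond the top, look at the same two distances again, now with C7 on its new nitrogen: 98% into the stretch of the path in which the bonds change, the electronic energy at B3LYP-D3(BJ)/def2-SVP in the gas phase stands at 53.2 kcal/mol above the minimum at the reactant end of the path; C7-N3 is 1.46 Å long (bond order 0.94), N4-C7 is 2.13 Å long (0.14).

Two questions remain, about the course of the path. On its shape: the blind forecast that the path would run in one stage holds: along the path the bonds change in one stage. On the sequence of the two bonds: the forecast that the two bonds would change together along the path is left without a verdict here.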